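The bonds to make and the bonds to lose, by atom label, all read from this drawing: `Br[C:2]#[N+:8][O-:3].CC[C:9]#[C:4]C(=O)OC>>CC[c:9]1[c:2](Br)[n:8][o:3][c:4]1C(=O)OC`. The step drawn here, read from left to right, is a 1,3-dipolar cycloaddition of a nitrile oxide to an alkyne.

The nitrile oxide, `[O-:3][N+:8]#[C:2]Br`, is an unbranched chain of four heavy atoms: bromine on C2, C2 triply bonded to N8, N8 singly bonded to O3. N8 carries the formal positive charge and O3 the formal negative one. The alkyne, `CC[C:9]#[C:4]C(=O)OC`, has its triple bond between C9 and C4. C9 carries an ethyl group, and C4 carries a methyl ester group, attached through the ester's carbonyl carbon. The two alkyne ends differ, and the drawing pairs them with the nitrile oxide one way: C2 with C9, O3 with C4.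

Two bonds form. C2-C9 joins the nitrile oxide carbon to the ethyl-bearing alkyne carbon, and O3-C4 joins the oxygen to the ester-bearing alkyne carbon. No bond breaks as drawn. C2-N8 and C9-C4 are each a triple bond on the left and a bond within the product ring on the right, and neither pair of atoms comes apart. N8 and O3 stay linked to each other on both sides of the arrow. None of the five reacting atoms carries a hydrogen. At the saddle point the reacting atoms C2, N8, O3, C4 and C9 form a ring of five atoms.

The product, `CC[c:9]1[c:2](Br)[n:8][o:3][c:4]1C(=O)OC`, is an isoxazole, and what is new in it is the ring of five atoms closed by the two new bonds, with bromine on C2, the ethyl group on C9 and the ester on C4, next to the ring oxygen O3.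

Counted from the separated molecules; in this class two molecules meet at the saddle point; all at B3LYP-D3(BJ)/def2-SVP in the gas phase, the geometries and harmonic frequencies too. Vibrations keep half a quantum each even at absolute zero: the zero-point energy; its change on the way to the saddle point goes into the barrier. This reaction's barrier: 7.5 kcal/mol in electronic energy, 8.0 kcal/mol with zero-point energy; the correction is +0.5 kcal/mol. In the 118 reactions counted for this class the median correction is +0.6 kcal/mol, four in five from +0.3 kcal/mol to +1.0 kcal/mol. Among these reactions a correction of +0.6 kcal/mol brought the electronic barrier to the one with zero-point energy, within a margin of 0.4 kcal/mol, in at least four cases in five. This reaction's own sum, 8.1 kcal/mol, misses the computed 8.0 kcal/mol by 0.1 kcal/mol: inside the margin.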